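`C[C@@:2]1(C2CC2)[O:9][O:6][O:1][CH2:4]1`

Substituents, read off the drawing: C2 carries a methyl group and a cyclopropyl group, C4 carries two hydrogens and nothing else, and these two carbons are bonded to each other. The reaction as drawn: `C[C@@:2]1(C2CC2)[O:9][O:6][O:1][CH2:4]1>>[O:1]=[CH2:4].C/[C:2](C1CC1)=[O+:9]\[O-:6]`. The step drawn here, read from left to right, is a cycloreversion of a primary ozonide to a carbonyl oxide and a carbonyl compound.

The reactant, `C[C@:2]1(C2CC2)[CH2:4][O:1][O:6][O:9]1`, holds a ring of five atoms: two carbons and three oxygens, the oxygens in an unbroken chain. Going round it: C2, O9, O6, O1, C4, and back to C2. O9 is the oxygen on the substituted carbon, O1 is the oxygen on the methylene carbon, and O6 is the central oxygen, bonded to both of them. C2 is a stereocentre as drawn, with four different groups on it: methyl, cyclopropyl, O9 and C4. Every ring bond is drawn single, and no atom bears a formal charge.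

Two bonds break: C2-C4 and O6-O1. They share no atom, and with both cut the ring comes apart into two fragments, one holding C4 and O1, the other holding C2, O9 and O6. Nothing forms between atoms that were unbonded in the ring. The remaining changes sit inside the fragments. In `[CH2:4]=[O:1]`, formaldehyde, O1-C4 rises to a double bond. In `C/[C:2](=[O+:9]\[O-:6])C1CC1`, the carbonyl oxide, C2-O9 rises to a double bond; O9 bears a formal positive charge and the terminal oxygen O6 a formal negative charge. C2 now bears three groups, its methyl and cyclopropyl groups and O9, and its stereocentre is gone. The three-membered ring of the cyclopropyl group is drawn intact on both sides.

Counted from the reactant at its lowest located minimum; in this class one molecule passes through the saddle point; all at B3LYP-D3(BJ)/def2-SVP, geometries and harmonic frequencies too, as an ideal gas at 298.15 K and 1 atm. The Gibbs free energy of activation is the electronic barrier plus the changes in zero-point energy and thermal enthalpy, plus the entropy term, which is minus the temperature times the change in entropy. In electronic energy 15.5 kcal/mol, in free energy 13.3 kcal/mol: this reaction's correction comes to -2.2 kcal/mol. By itself the entropy term is -0.5 kcal/mol: on one molecule's way to the saddle point, translation and nearly all rotation stay as they were. 32 reactions counted for the class: a median correction of -2.1 kcal/mol, four in five between -2.5 kcal/mol and -1.6 kcal/mol; here it lies inside that range. Among these reactions a correction of -2.1 kcal/mol brought the electronic barrier to the one in free energy, within a margin of 0.5 kcal/mol, in at least four cases in five. What the median correction gives here, 13.4 kcal/mol, misses the computed 13.3 kcal/mol by 0.1 kcal/mol: inside the margin.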